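The question is how high the barrier of the step below is, and how that number depends on where the count begins and on the method used.

The step as drawn is `[CH:8]#[N+:6][S-:4].CCO[C:2]1=[CH:1]CCC1>>CCO[C@@:2]12CCC[C@@H:1]1[S:4][N:6]=[CH:8]2`. In `CCO[C:2]1=[CH:1]CCC1` the ethoxy group sits on C2, and C1, the other carbon of the double bond, bears one hydrogen. The ring of this alkene has five members. In `[CH:8]#[N+:6][S-:4]` C8 carries one hydrogen and a triple bond to N6, and N6 is joined to the negatively charged S4. The new bonds are C8-C2 and S4-C1, C2-C1 drops to a single bond, and C8-N6 is drawn as a double bond in the product. The step drawn here, read from left to right, is a 1,3-dipolar cycloaddition of a nitrile sulfide to an alkene.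

The forecaster judged the dipole very reactive toward this alkene and expected a low barrier from a small frontier-orbital gap. The forecaster reasoned that forming the bond to the fully substituted ring carbon C2 would cost some energy. For the reaction energy, the forecaster reasoned that two new sigma bonds in place of two pi bonds would release much energy from so energetic a dipole. Some of that should be given back through the modest carbon-sulfur bond, the lost conjugation of the ethoxy group with the double bond and the new bicyclic system.

What follows is electronic energy at ωB97M-V/def2-TZVP on geometries from B3LYP-D3(BJ)/def2-SVP in the gas phase wherever nothing else is named, with each barrier counted from the separated molecules. The calculation arrives at a barrier of 13.0 kcal/mol in electronic energy above the separated molecules at ωB97M-V/def2-TZVP//B3LYP-D3(BJ)/def2-SVP in the gas phase. The blind forecast of 12.0 kcal/mol for the barrier in electronic energy above the separated molecules at ωB97M-V/def2-TZVP//B3LYP-D3(BJ)/def2-SVP in the gas phase lies 1.0 kcal/mol under the calculated value and counts as a hit.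

A second starting point is the complex that the two partners form. The same saddle point then stands at a barrier of 17.2 kcal/mol in electronic energy above the complex of the two partners at ωB97M-V/def2-TZVP//B3LYP-D3(BJ)/def2-SVP in the gas phase. How far apart do the two zeros lie for the method that supplied the geometries? Counted from the complex of the two partners the barrier in electronic energy at B3LYP-D3(BJ)/def2-SVP in the gas phase is 6.5 kcal/mol higher than counted from the separated molecules. Keep basis-set superposition in mind: with a double-zeta basis, partners that sit close use each other's basis functions, so the complex and the saddle point both come out a few kcal/mol too low relative to the separated molecules.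

The next question keeps the separated molecules as the zero and exchanges the method on fixed structures. With the saddle point and the minima on both sides kept as optimised at B3LYP-D3(BJ)/def2-SVP, the barrier in electronic energy above the separated molecules in the gas phase comes to 7.3 kcal/mol at B3LYP-D3(BJ)/def2-SVP, 17.2 kcal/mol at B3LYP/6-31G(d), 11.3 kcal/mol at M06-2X/6-31G(d), 9.5 kcal/mol at PBE0-D3(BJ)/def2-TZVP and 13.0 kcal/mol at ωB97M-V/def2-TZVP. Each method can also be set against the level of the geometries. Going from B3LYP-D3(BJ)/def2-SVP to B3LYP/6-31G(d)//B3LYP-D3(BJ)/def2-SVP, in electronic energy in the gas phase, raises the barrier, counted from the separated molecules, by 9.9 kcal/mol. The second comparison is with a different functional on the same small basis: going from B3LYP-D3(BJ)/def2-SVP to M06-2X/6-31G(d)//B3LYP-D3(BJ)/def2-SVP, in electronic energy in the gas phase, raises the barrier, counted from the separated molecules, by 4.0 kcal/mol. In the third comparison, going from B3LYP-D3(BJ)/def2-SVP to PBE0-D3(BJ)/def2-TZVP//B3LYP-D3(BJ)/def2-SVP, in electronic energy in the gas phase, raises the barrier, counted from the separated molecules, by 2.2 kcal/mol.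

What remains is where the step leads. The path ends in a -45.6 kcal/mol reaction energy in electronic energy between the minima at the two ends of the path at ωB97M-V/def2-TZVP//B3LYP-D3(BJ)/def2-SVP in the gas phase. The geometry method shows a -36.1 kcal/mol reaction energy in electronic energy between the minima at the two ends of the path at B3LYP-D3(BJ)/def2-SVP in the gas phase. The two sides show a -51.1 kcal/mol reaction energy in electronic energy between the separate, relaxed molecules of the two sides at ωB97M-V/def2-TZVP//B3LYP-D3(BJ)/def2-SVP in the gas phase. On the overall energy of the step, the blind forecast of -42.0 kcal/mol for the reaction energy in electronic energy between the separate, relaxed molecules of the two sides at ωB97M-V/def2-TZVP//B3LYP-D3(BJ)/def2-SVP in the gas phase lies 9.1 kcal/mol over the calculated value.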